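`C[S:2]CCc1cccnc1.C[C:4](=[O:6])[O:7][OH:3]`

The sulfur S2 carries a methyl group and a two-carbon chain that ends at a pyridine ring. In the peracid, the peroxy oxygen O3 carries H3 and is bonded to O7, and O7 sits on the acyl carbon C4, which also bears the carbonyl oxygen O6 and a methyl group. The step as drawn is `C[S:2]CCc1cccnc1.C[C:4](=[O:6])[O:7][OH:3]>>C[S@:2](CCc1cccnc1)=[O:3].C[C:4]([OH:6])=[O:7]`. Read from the drawing, S2-O3 forms, O3-O7 and O3-H3 break, and H3-O6 forms. C4-O6 drops to a single bond and O7-C4 rises to a double bond.

The step drawn here, read from left to right, is an oxidation of a sulfide or thiophene at sulfur by a peracid. The barrier is computed for the neutral sulfide and the neutral peracid in the gas phase, so it gives no rate, and this step alone does not show how a sulfide compares with its sulfoxide.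

The forecaster pictured one concerted event in which sulfur would attack O3 while O3-O7 would break and H3 would shift onto O6. It reasoned that the two saturated carbons would keep the ring from conjugating with sulfur. The forecaster judged the sulfur to be an electron-rich and nucleophilic centre. It expected the oxygen-oxygen bond of the peracid to be weak. One would therefore expect a low electronic barrier. A strongly downhill reaction was expected as well. The forecaster reasoned that a weak oxygen-oxygen bond and an oxygen-hydrogen bond would be traded for a strong sulfur-oxygen bond and a carboxylic acid oxygen-hydrogen bond.

A number for the climb needs a convention. The setting, unless another is named: electronic energy, ωB97M-V/def2-TZVP//B3LYP-D3(BJ)/def2-SVP, the gas phase, with a barrier measured from the separated molecules. In this setting the calculation arrives at a 13.3 kcal/mol barrier in electronic energy above the separated molecules at ωB97M-V/def2-TZVP//B3LYP-D3(BJ)/def2-SVP in the gas phase. The blind forecast of 13.0 kcal/mol for the barrier in electronic energy above the separated molecules at ωB97M-V/def2-TZVP//B3LYP-D3(BJ)/def2-SVP in the gas phase turned out 0.3 kcal/mol too low, which counts as a hit.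

The same saddle point carries other numbers in other kinds of energy. Adding zero-point energy leads to a 13.3 kcal/mol barrier in electronic energy with zero-point energy above the separated molecules at ωB97M-V/def2-TZVP//B3LYP-D3(BJ)/def2-SVP in the gas phase. The enthalpy of activation is the enthalpy difference between the transition state and the starting point of the count, with zero-point and thermal energy included in both. Its value here is a 13.1 kcal/mol barrier in enthalpy above the separated molecules at ωB97M-V/def2-TZVP//B3LYP-D3(BJ)/def2-SVP in the gas phase. The harmonic free energy comes to a 26.3 kcal/mol barrier in free energy (harmonic, 1 atm) above the separated molecules at ωB97M-V/def2-TZVP//B3LYP-D3(BJ)/def2-SVP in the gas phase. Treating the low modes after Grimme yields a 26.8 kcal/mol barrier in free energy (low modes after Grimme, 1 atm) above the separated molecules at ωB97M-V/def2-TZVP//B3LYP-D3(BJ)/def2-SVP in the gas phase. Changing the standard state brings a 24.4 kcal/mol barrier in free energy (harmonic, 1 M) above the separated molecules at ωB97M-V/def2-TZVP//B3LYP-D3(BJ)/def2-SVP in the gas phase. With the Grimme treatment and that standard state, the entry is a 24.9 kcal/mol barrier in free energy (low modes after Grimme, 1 M) above the separated molecules at ωB97M-V/def2-TZVP//B3LYP-D3(BJ)/def2-SVP in the gas phase.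

The count of the climb can also begin at a second place. From there the count opens with a 21.6 kcal/mol barrier in electronic energy above the complex of the two partners at ωB97M-V/def2-TZVP//B3LYP-D3(BJ)/def2-SVP in the gas phase. The same zero carries a 20.0 kcal/mol barrier in enthalpy above the complex of the two partners at ωB97M-V/def2-TZVP//B3LYP-D3(BJ)/def2-SVP in the gas phase. In free energy it has a 22.2 kcal/mol barrier in free energy (harmonic, 1 atm) above the complex of the two partners at ωB97M-V/def2-TZVP//B3LYP-D3(BJ)/def2-SVP in the gas phase. The Grimme treatment there comes to a 21.5 kcal/mol barrier in free energy (low modes after Grimme, 1 M) above the complex of the two partners at ωB97M-V/def2-TZVP//B3LYP-D3(BJ)/def2-SVP in the gas phase. Counted from the complex of the two partners the barrier in electronic energy at B3LYP-D3(BJ)/def2-SVP in the gas phase is 12.4 kcal/mol higher than counted from the separated molecules. The depth of the complex is no sharp number here: in a double-zeta basis close partners borrow each other's basis functions, and that lowers both the complex and the transition state by a few kcal/mol against the separated molecules.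

What remains is where the step leads. The step has a reaction energy of -44.9 kcal/mol in electronic energy between the separate, relaxed molecules of the two sides at ωB97M-V/def2-TZVP//B3LYP-D3(BJ)/def2-SVP in the gas phase. The blind forecast of -57.0 kcal/mol for the reaction energy in electronic energy between the separate, relaxed molecules of the two sides at ωB97M-V/def2-TZVP//B3LYP-D3(BJ)/def2-SVP in the gas phase turned out 12.1 kcal/mol too low. The path itself has a reaction energy of -53.2 kcal/mol in electronic energy between the minima at the two ends of the path at ωB97M-V/def2-TZVP//B3LYP-D3(BJ)/def2-SVP in the gas phase. The geometry level has a reaction energy of -44.3 kcal/mol in electronic energy between the minima at the two ends of the path at B3LYP-D3(BJ)/def2-SVP in the gas phase.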